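`COC[N:5]=[N+:8]=[N-:9].Clc1cccc([C:6]#[CH:4])c1`

The ring at the centre of this case has five atoms: N5, N8 and N9 of the azide chain, and C6 and C4 of the carbon-carbon triple bond. They come together in the step drawn as `COC[N:5]=[N+:8]=[N-:9].Clc1cccc([C:6]#[CH:4])c1>>COC[n:5]1[n:8][n:9][c:6](-c2cccc(Cl)c2)[cH:4]1`.

As drawn, from left to right, this step is a 1,3-dipolar cycloaddition of an azide to an alkyne.

In the azide, N5 is the nitrogen bonded to the methoxymethyl group, N8 is the central nitrogen with its formal positive charge, and N9 is the terminal nitrogen with its formal negative charge. In the alkyne, C6 carries the chlorophenyl ring and C4 carries the hydrogen. The drawing fixes which atoms meet: two bonds form, N5-C4 and N9-C6, so the methoxymethyl group ends up on the ring nitrogen next to the carbon that bears hydrogen, and the chlorophenyl ring on the carbon next to N9. N5-N8, N8-N9 and C4-C6 stand in the same ring, each joining atoms that are already bonded in the reactants. This drawing says where the atoms go; it leaves open where on the path the transition state stands, what state the forming bonds have reached there, and how high the barrier is.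

The setting, unless another is named: electronic energy, B3LYP-D3(BJ)/def2-SVP, the gas phase, with a barrier measured from the complex of the two partners. Throughout, by bond order is meant the Wiberg bond order in the IAO basis, by charge the IAO charge.

Along the climb, the bonds to watch are N5-C4 and N9-C6. 24% of the way along the stretch of the path in which the bonds change, the electronic energy at B3LYP-D3(BJ)/def2-SVP in the gas phase lies 19.2 kcal/mol above the complex of the two partners; N5-C4 measures 2.20 Å (bond order 0.23), N9-C6 measures 2.34 Å (0.20).

Where on the path does the transition state lie? 30% of the stretch of the path in which the bonds change lies before the transition state.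

How high is the barrier? The calculation gives a 19.7 kcal/mol barrier at B3LYP-D3(BJ)/def2-SVP in the gas phase, in electronic energy, above the complex of the two partners. Beside it stands a 23.7 kcal/mol barrier at ωB97M-V/def2-TZVP//B3LYP-D3(BJ)/def2-SVP in the gas phase, in electronic energy, above the complex of the two partners.

And how far have the two forming bonds come at that point? At the transition state the two forming bonds stand, on average, at 22% of their change in bond order; under 40% counts as early and over 60% as late, so it is early; the per cent of the stretch measures something else, the place on the way. The path runs in one stage.

Beyond the transition state, the bonds to look at remain N5-C4 and N9-C6. 50% of the way along the stretch of the path in which the bonds change, the electronic energy at B3LYP-D3(BJ)/def2-SVP in the gas phase lies 13.0 kcal/mol above the complex of the two partners; N5-C4 measures 1.92 Å (bond order 0.59), N9-C6 measures 2.03 Å (0.55). At 50% of that stretch the path is not yet at its end: the energy there lies 81.3 kcal/mol above the minimum at the product end of the path. In the calculation, the step as a whole comes out at a -68.3 kcal/mol reaction energy at B3LYP-D3(BJ)/def2-SVP in the gas phase, in electronic energy, between the minima at the two ends of the path.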